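Look at what the two paths share before you look at what divides them. Both begin from the same pair of molecules, the nitrile sulfide `COC(=O)C[C:8]#[N+:9][S-:7]` and the alkyne `c1csc([C:1]#[CH:2])c1`. In the nitrile sulfide you see a chain of three atoms, C8, N9 and S7, with a triple bond between C8 and N9, a positive formal charge on N9 and a negative one on S7. C8 also carries a methylene group, and that group carries the methyl ester. In the alkyne, C1 is the carbon that bears the thiophene ring, and C2 is the terminal carbon with its hydrogen.

What has to happen? C8 and S7 are the two ends of the chain, and C1 and C2 are the two ends of the triple bond. Each end of the chain takes one alkyne carbon. Two bonds form on either path, and the triple bonds C8-N9 and C1-C2 end up as ring bonds. Nothing leaves: every atom of both molecules stays in the product. Each product is an isothiazole, a five-membered ring with sulfur and nitrogen bonded to each other. The thiophene ring and the ester group come through as drawn.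

Where is the fork, then? It lies in which alkyne carbon meets which end of the chain. The substituted carbon at sulfur path is `COC(=O)C[C:8]#[N+:9][S-:7].c1csc([C:1]#[CH:2])c1>>COC(=O)C[c:8]1[n:9][s:7][c:1](-c2cccs2)[cH:2]1`: C8-C2 forms and S7-C1 forms, and you get `COC(=O)C[c:8]1[cH:2][c:1](-c2cccs2)[s:7][n:9]1`. There the thiophene-bearing C1 is bonded to sulfur, and C2 with its hydrogen stands between the two substituted ring carbons. The substituted carbon at carbon path is `COC(=O)C[C:8]#[N+:9][S-:7].c1csc([C:1]#[CH:2])c1>>COC(=O)C[c:8]1[n:9][s:7][cH:2][c:1]1-c1cccs1`: C8-C1 forms and S7-C2 forms, and you get `COC(=O)C[c:8]1[n:9][s:7][cH:2][c:1]1-c1cccs1`. Here C1 is bonded to C8, the thiophene ring and the ester arm stand on neighbouring ring carbons, and C2 with its hydrogen is bonded to sulfur.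

That leaves three open questions. What do the new bonds look like at each transition state? How high is each barrier? And how do the two products compare in energy?

Take the bonds to begin with. To follow them you need two measures, length and bond order, and bond orders are Wiberg bond orders in the IAO basis, at B3LYP-D3(BJ)/def2-SVP. Start with the substituted carbon at sulfur path. Its saddle point has lengths of 2.26 Å for C8-C2 and 2.97 Å for S7-C1 at the transition state of the substituted carbon at sulfur path. In the same structure, C8-C2 has made 19% of its change in bond order, and S7-C1 has made 14% of its change in bond order. Turn now to the substituted carbon at carbon path, where the molecules meet the other way round. The optimised structure there has lengths of 2.36 Å for C8-C1 and 2.58 Å for S7-C2 at the transition state of the substituted carbon at carbon path. Along the way, C8-C1 has made 18% of its change in bond order, and S7-C2 has made 23% of its change in bond order. Set those figures beside each other: where do the saddle points lie along the paths? The transition state is early in both paths.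

Now for the heights of the two barriers. What follows is electronic energy at ωB97M-V/def2-TZVP on geometries from B3LYP-D3(BJ)/def2-SVP in the gas phase wherever nothing else is named, with each barrier counted from the separated molecules. How do the two paths stand against each other? In the calculation, going from the substituted carbon at sulfur path to the substituted carbon at carbon path lowers the barrier in electronic energy above the separated molecules at ωB97M-V/def2-TZVP//B3LYP-D3(BJ)/def2-SVP in the gas phase by 2.1 kcal/mol, from 10.4 kcal/mol to 8.3 kcal/mol. What verdict comes out of that gap? The substituted carbon at carbon path is favoured over the substituted carbon at sulfur path, of the paths computed.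

Now look at the far side of the reaction. The two isothiazoles are isomers, with the same atoms arranged differently around the ring. How do their reaction energies compare? The reaction energy in electronic energy between the separate, relaxed molecules of the two sides at ωB97M-V/def2-TZVP//B3LYP-D3(BJ)/def2-SVP in the gas phase on the substituted carbon at sulfur path, -89.0 kcal/mol, and that on the substituted carbon at carbon path, -88.8 kcal/mol, are about the same.

One last comparison is for you to weigh beside the gap you have just seen. The barrier in electronic energy above the separated molecules at B3LYP-D3(BJ)/def2-SVP in the gas phase on the substituted carbon at sulfur path, 4.8 kcal/mol, is higher than that on the substituted carbon at carbon path, 3.5 kcal/mol.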